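`C[N+:9]([CH-:2][C:7](C1CCC1)=[CH2:6])=[CH2:5]`

Which bonds have to be made and broken to get from one side to the other, and is C5-C6 among them? Read them off the reaction as drawn: `C[N+:9]([CH-:2][C:7](C1CCC1)=[CH2:6])=[CH2:5]>>C[N:9]1[CH:2]=[C:7](C2CCC2)[CH2:6][CH2:5]1`.

As drawn, from left to right, this step is a 1,5-electrocyclisation of a C-vinyl azomethine ylide.

C5-C6 is the one bond to be made. Which bonds give way? Two double bonds of the reactant do: N9-C5 drops to a single bond, and C7-C6 drops to a single bond. C2-C7, single as drawn, rises to a double bond. Nothing is broken outright.

What is the reactant, then? It is an open chain of five atoms, C5, N9, C2, C7 and C6, with a double bond at each end. N9 carries the formal positive charge and bears a methyl group beside its bonds to C5 and C2. C2 carries the formal negative charge and has one hydrogen. What sits on the two ends that have to meet? Each of C5 and C6 is a methylene end, with two hydrogens and no other substituent. C7 has no hydrogen; its third substituent is a cyclobutyl group, a four-membered carbon ring, and none of that ring's bonds changes in this step.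

And the product, `C[N:9]1[CH:2]=[C:7](C2CCC2)[CH2:6][CH2:5]1`? The new C5-C6 bond closes a five-membered ring of N9, C2, C7, C6 and C5, and both formal charges are gone. C5 and C6 are now ring methylene groups, N9 is a neutral nitrogen that keeps its methyl group, and the ring's one double bond lies between C2 and C7, with the cyclobutyl group on C7.

Barriers from the reactant at its lowest located minimum, in electronic energy, in the gas phase, on geometries optimised at B3LYP-D3(BJ)/def2-SVP. Between B3LYP-D3(BJ)/def2-SVP and B3LYP-D3(BJ)/def2-TZVP this step's barrier moves by +1.1 kcal/mol: from 10.3 kcal/mol to 11.4 kcal/mol. That move has a median of +0.5 kcal/mol in its class (93 steps computed alike) and runs from +0.3 kcal/mol to +1.0 kcal/mol in eight of ten: this step lies over the upper end of that span. The class's median move, +0.5 kcal/mol, is small: what counts on a next step of this class computed alike is the allowance: the barrier at B3LYP-D3(BJ)/def2-SVP with the median added came within 0.5 kcal/mol of the barrier at B3LYP-D3(BJ)/def2-TZVP in eight of ten or more of these steps. This step's own sum, 10.8 kcal/mol, misses its barrier at B3LYP-D3(BJ)/def2-TZVP by 0.6 kcal/mol: more than the allowance; taken as it is, the barrier at B3LYP-D3(BJ)/def2-SVP misses that at B3LYP-D3(BJ)/def2-TZVP by 1.1 kcal/mol; this step is one of the 93 steps counted.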